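`CC[C@]1(C(=O)OC)C[C@@H:6]2[N:1]=[N:7][C@@:5]1(C)[N:3]=[N:4]2`

C5-N3 and N4-C6 are the two bonds that have to break in this step: `CC[C@]1(C(=O)OC)C[C@@H:6]2[N:1]=[N:7][C@@:5]1(C)[N:3]=[N:4]2>>CC[C@]1(C(=O)OC)C[CH:6]=[N:1][N:7]=[C:5]1C.[N:4]#[N:3]`. As drawn, from left to right, this step is a retro-Diels-Alder loss of dinitrogen from the bridged adduct of an azine and an alkene or allene. No bond forms between atoms that start apart. The reactant is a bicycle with two bridgehead carbons, C5 and C6, joined by three bridges of two atoms each. One bridge is N1 doubly bonded to N7, with N1 on C6 and N7 on C5. The second is N3 doubly bonded to N4, with N4 on C6 and N3 on C5. The third is all carbon: a methylene group on C6, bonded to a quaternary carbon on C5. That quaternary carbon carries an ethyl group and a methyl ester group. C5 also bears a methyl group, and C6 bears a hydrogen. With the two bonds gone, the bridge of N3 and N4 leaves as dinitrogen, and N3-N4 rises to a triple bond. The other product is a six-membered ring made of C5, N7, N1, C6 and the two carbons of the third bridge. New in this ring, C5-N7 rises to a double bond, C6-N1 rises to a double bond, and N1-N7 drops to a single bond. C5 now bears its methyl group as a doubly bonded ring carbon, and C6 its hydrogen. B3LYP-D3(BJ)/def2-SVP, gas phase, for energies, geometries and harmonic frequencies alike; in this class one molecule passes through the saddle point, and both barriers count from the reactant at its lowest located minimum. At absolute zero the vibrations still hold energy, the zero-point energy; its change up to the saddle point corrects the electronic barrier. In electronic energy the barrier is 9.8 kcal/mol, with zero-point energy 8.0 kcal/mol: this step's correction comes to -1.8 kcal/mol. The class is counted over 562 steps: their median correction is -1.9 kcal/mol, and four in five of them fall between -2.0 kcal/mol and -1.7 kcal/mol; the step told here lies inside that range. To estimate a further step of this class, take 1.9 kcal/mol off its electronic barrier and expect to be within 0.2 kcal/mol, as for at least four in five counted steps. Here: 7.9 kcal/mol with the median correction, 8.0 kcal/mol by the calculation: 0.1 kcal/mol apart, inside the margin.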